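The groups next to the reacting atoms can be read straight from the drawing of `C=C/[CH:2]=[N+:4](/C)[CH2-:7].C[Se][CH:8]=[CH2:3]>>C=C[C@@H:2]1[N:4](C)[CH2:7][C@@H:8]([Se]C)[CH2:3]1`: a vinyl group stands on C2, a methyl group on N4 and a methylseleno group on C8, while C7 and C3 are methylene ends. The step drawn here, read from left to right, is a 1,3-dipolar cycloaddition of an azomethine ylide to an alkene. The dipole, `C=C/[CH:2]=[N+:4](\[CH2-:7])C`, is a chain of C2, N4 and C7: C2 is doubly bonded to N4, which bears the formal positive charge, and C7, singly bonded to N4, bears the formal negative charge. The double bond of the vinyl group adjoins the C2-N4 double bond. The alkene, `[CH2:3]=[CH:8][Se]C`, has its double bond between C3 and C8, with selenium attached to C8 and a methyl group on selenium. The product, `C=C[C@H:2]1[CH2:3][C@H:8]([Se]C)[CH2:7][N:4]1C`, is a neutral, saturated five-membered ring of one nitrogen and four carbons. C2-C3 forms and C7-C8 forms, each joining one end of the dipole to one end of the alkene. C2-N4 drops to a single bond, C3-C8 drops to a single bond, and the formal charges on N4 and C7 are gone. In the ring, C3 lies between C2 and C8, and both C2 and C8 are drawn as stereocentres. The two levels differ in how the energy is computed, not in the structures: the geometries are those of B3LYP-D3(BJ)/def2-SVP; electronic energies in the gas phase are used throughout; by reaction energy is meant the difference between the separate, relaxed molecules of the two sides. The reaction energy of this step is -52.1 kcal/mol at B3LYP/def2-SVP, -59.7 kcal/mol at B3LYP-D3(BJ)/def2-SVP; that is a shift of -7.6 kcal/mol. Among the 449 steps counted for this class, the shift has its median at -8.0 kcal/mol; -9.3 kcal/mol to -6.5 kcal/mol holds eight of ten; this step is among those counted and lies inside that span. On a further step of the class, the class's rule gives that step's reaction energy at B3LYP-D3(BJ)/def2-SVP as the one at B3LYP/def2-SVP less 8.0 kcal/mol, give or take 1.5 kcal/mol, that span's farthest reach from its median; the margin is on the shift between the two levels alone, not on how accurate either level is. For this step the rule yields -52.1 kcal/mol less 8.0 kcal/mol, that is -60.1 kcal/mol; at B3LYP-D3(BJ)/def2-SVP the calculation gives -59.7 kcal/mol, 0.4 kcal/mol away, inside the margin. B3LYP-D3(BJ)/def2-SVP puts this step's reaction energy too high: on the same geometries ωB97M-V/def2-TZVP gives -68.2 kcal/mol.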